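`C[C:7]([CH:5]=[CH2:4])=[CH2:1].CC/[CH:3]=[N:6]/C`

What does a bromo group in place of the methyl group on C7 of the diene do to the barrier of this ring-forming step and to its transition state?

Both reactions keep the same partner, `CC/C=N/C`, and the same ring to close. The methyl member is drawn as `C[C:7]([CH:5]=[CH2:4])=[CH2:1].CC/[CH:3]=[N:6]/C>>CC[C@@H:3]1[CH2:4][CH:5]=[C:7](C)[CH2:1][N:6]1C`, the bromo member as `Br[C:7]([CH:5]=[CH2:4])=[CH2:1].CC/[CH:3]=[N:6]/C>>CC[C@H:3]1[CH2:4][CH:5]=[C:7](Br)[CH2:1][N:6]1C`. Read off the drawings, C4 bonds to C3 and C1 bonds to N6, so a six-membered ring closes. C3-N6 drops to a single bond, as do C4-C5 and C7-C1, and C5-C7 rises to a double bond.

The one change stands on C7. C7 takes up no new bond of its own. It stands directly beside C1, one end of the new C1-N6 bond, while C5 lies between it and C4. Three questions are open. How high is the barrier with each group? How long is each new bond at the transition state? How far has each bond come there?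

For the energies, here the level is ωB97M-V/def2-TZVP//B3LYP-D3(BJ)/def2-SVP in the gas phase, energies are told in electronic energy and a barrier is measured from the separated molecules, save where something else is named. The members are compared by their endo transition states, and the exo ones are left out. In the calculation, from the bromo member to the methyl member the barrier in electronic energy above the separated molecules at ωB97M-V/def2-TZVP//B3LYP-D3(BJ)/def2-SVP in the gas phase goes up by 2.6 kcal/mol, from 26.6 kcal/mol to 29.2 kcal/mol. The geometries carry energies of their own, and there the barrier in electronic energy above the separated molecules at B3LYP-D3(BJ)/def2-SVP in the gas phase for the bromo member, 20.6 kcal/mol, is lower than that for the methyl member, 22.9 kcal/mol.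

Now the two transition states, taken one bond at a time. The bond to look at next is C1-N6, formed at the carbon beside the exchanged group. In the optimised structures, C1-N6 at the transition state of the methyl member, 2.09 Å, is longer than that bond at the transition state of the bromo member, 2.02 Å. The other new bond closes at the opposite end of the diene. For that bond, C4-C3 at the transition state of the methyl member, 2.20 Å, is shorter than that bond at the transition state of the bromo member, 2.24 Å.

Then the third question, how far each bond has come. The bond orders are of Wiberg's kind, in the IAO basis, at B3LYP-D3(BJ)/def2-SVP. For the methyl member, C1-N6 and C4-C3 are about equally far along at the transition state of the methyl member. Set side by side, the two members are about the same in the share of its change in bond order that C4-C3 has made and the share of its change in bond order that C1-N6 has made, all at the transition state.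

The step ends in the two closed rings, each with C5-C7 as its double bond and with the group still on C7. For these products, the reaction energy in electronic energy between the separate, relaxed molecules of the two sides at ωB97M-V/def2-TZVP//B3LYP-D3(BJ)/def2-SVP in the gas phase for the bromo member, -34.1 kcal/mol, is lower than that for the methyl member, -32.3 kcal/mol.

Does the C1-N6 distance at the transition state go along with the barrier in this pair?

In this pair the lower barrier in electronic energy above the separated molecules at ωB97M-V/def2-TZVP//B3LYP-D3(BJ)/def2-SVP in the gas phase goes with the shorter C1-N6 distance at the transition state.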